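As drawn, the reaction `C/[N+:9]([CH2-:7])=[CH:8]\[C:6](C)=O.C1CC1[C:5]#[CH:2]>>C[N:9]1[CH2:7][C:5](C2CC2)=[CH:2][C@@H:8]1[C:6](C)=O` places an acetyl group on C8, a methyl group on N9 and two hydrogens on C7, and the alkyne carries a cyclopropyl group on C5 and one hydrogen on C2. As drawn, from left to right, this step is a 1,3-dipolar cycloaddition of an azomethine ylide to an alkyne. In the azomethine ylide, the reacting ends are C7 and C8, with N9 between them. C7 is a methylene carbon with a formal negative charge. N9 bears the formal positive charge and is doubly bonded to C8, which bears one hydrogen besides the acetyl group, whose carbonyl carbon is C6. The alkyne is terminal, and its triple bond is C2-C5. Two bonds form: C8-C2 joins the acetyl-bearing carbon to the terminal alkyne carbon, and C7-C5 joins the methylene carbon to the cyclopropyl-bearing alkyne carbon. The triple bond C2-C5 drops to a double bond, and the double bond C8-N9 drops to a single bond. The new ring is five-membered, with one nitrogen and with C2-C5 as its double bond. N9 bears no formal charge in it, and C8, with its hydrogen and acetyl group, is a stereocentre. Both barriers count from the separated molecules, at B3LYP-D3(BJ)/def2-SVP in the gas phase, with geometries and harmonic frequencies of that level; in this class two molecules meet at the saddle point. The zero-point energy is the vibrational energy left at absolute zero; the saddle point's share less the starting point's is added to the electronic barrier. This step's barrier: 3.4 kcal/mol in electronic energy, 4.3 kcal/mol with zero-point energy; the correction is +0.9 kcal/mol. Four in five corrections among 209 counted steps of this class fall between +0.7 kcal/mol and +1.6 kcal/mol; the median is +1.2 kcal/mol; the step told here lies inside that range. The electronic barrier of a further step, raised by 1.2 kcal/mol, estimates the barrier with zero-point energy; the margin, 0.5 kcal/mol, was enough for at least four in five counted steps. This step's own sum, 4.6 kcal/mol, misses the computed 4.3 kcal/mol by 0.3 kcal/mol: inside the margin.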